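`C[O:9][C:7](=O)[C:8](C)(C)[C:2]#N`

The bond O9-C2 has to form, and C8-C2 and C7-O9 have to break, in the reaction `C[O:9][C:7](=O)[C:8](C)(C)[C:2]#N>>C[C:8](C)=[C:7]=O.C[O:9][C:2]#N`. What changes in this step is this: a carbon-oxygen bond forms, a carbon-carbon bond breaks, a carbon-oxygen bond breaks and a carbon-carbon single bond becomes a double bond; the class of this step holds steps that start from one molecule, taken from two public data sets and computed anew, that share one pattern of such changes with it. Membership goes by the changing bonds and by which of them share an atom, not by what else the molecule bears; the largest member has 10 non-hydrogen atoms. The reactant `C[O:9][C:7](=O)[C:8](C)(C)[C:2]#N` is a single molecule that holds an ester group and a cyano group on the same carbon. That carbon, C8, is quaternary: it carries two methyl groups, the carbonyl carbon C7 and the cyano carbon C2, which is triply bonded to its nitrogen. C7 bears the carbonyl oxygen and the methoxy oxygen O9, and O9 carries a methyl group. The bond O9-C2 forms between the methoxy oxygen and the cyano carbon. C8-C2 breaks, which detaches the cyano group from C8, and C7-O9 breaks, which detaches the methoxy oxygen from the carbonyl carbon. C8-C7 rises to a double bond in the same step. At the saddle point the reacting atoms C7, O9, C2 and C8 form a ring of four atoms. One molecule gives two. What is new in `C[C:8](C)=[C:7]=O`, dimethylketene, is the pair of double bonds at C7, one to C8 and one to oxygen; what is new in `C[O:9][C:2]#N`, methyl cyanate, is the oxygen O9 on the cyano carbon C2. The geometries come from B3LYP-D3(BJ)/def2-SVP; the barriers, electronic energies in the gas phase, count from the minimum at the reactant end of the path. Between M06-2X/def2-TZVP and ωB97M-V/def2-TZVP this step's barrier moves by -1.9 kcal/mol: from 86.7 kcal/mol to 84.8 kcal/mol. Over 343 steps of the class, computed alike, that change has a median of -2.2 kcal/mol; its middle eight tenths run from -3.1 kcal/mol to -0.5 kcal/mol: this step lies inside that span. What carries over to a next step computed alike is the barrier at M06-2X/def2-TZVP plus the class's median, with an allowance of 1.7 kcal/mol, as an estimate of the barrier at ωB97M-V/def2-TZVP: of the steps counted, eight of ten or more bear that out. If nothing is added, this step's barrier at M06-2X/def2-TZVP is 1.9 kcal/mol off the one at ωB97M-V/def2-TZVP; the sum with the median, 84.5 kcal/mol, is 0.3 kcal/mol off, within the allowance. This step is itself among the 343 steps counted.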